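`C[C@H:5]1[CH:4]=[C:1](c2ccccc2)[CH2:2][S:6]1(=O)=O>>C/[CH:5]=[CH:4]/[C:1](c1ccccc1)=[CH2:2].O=[S:6]=O`

`C[C@H:5]1[CH:4]=[C:1](C2CCC2)[CH2:2][S:6]1(=O)=O>>C/[CH:5]=[CH:4]/[C:1](C1CCC1)=[CH2:2].O=[S:6]=O`

The two reactions drawn here belong to one class: read from left to right, each is a cheletropic loss of sulfur dioxide from a 3-sulfolene to a diene.

Both reactions start from the same ring and break it open at the same two places. Each starting molecule is a five-membered ring of S6, C5, C4, C1 and C2, with two oxygens on the sulfur S6, a methyl group on C5 and a double bond between C4 and C1. Two bonds break, C5-S6 and C2-S6, and none forms. Sulfur leaves the ring with both its oxygens as sulfur dioxide. In the carbon chain that remains, C5-C4 rises to a double bond, C1-C2 rises to a double bond and C4-C1 drops to a single bond. That chain is the second product, an open-chain diene with the methyl group on C5 and C2 as a methylene end. The one thing changed is the group on C1: the phenyl member carries a benzene ring there, the cyclobutyl member a four-membered carbon ring, each joined through one ring carbon. C1 gains no bond and loses none, though its bonds to C2 and C4 change order. It lies next to C2, which loses its bond to sulfur, and the group stays on C1 in the diene.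

The zero of both barriers is the reactant at its lowest located minimum; a gap is called only where it is larger than 1.0 kcal/mol; the geometries come from B3LYP-D3(BJ)/def2-SVP for both levels; the kind of energy and the medium stay the same throughout: electronic energy, in the gas phase.

At B3LYP-D3(BJ)/def2-SVP the barrier is 19.7 kcal/mol for the phenyl member and 19.7 kcal/mol for the cyclobutyl member: the two are the same to the tenth, too close to call.

The phenyl member comes to a barrier of 23.4 kcal/mol at B3LYP-D3(BJ)/def2-TZVP, the cyclobutyl member to one of 25.0 kcal/mol: the phenyl member has the lower one, by 1.6 kcal/mol.

The phenyl member's barrier moves by +3.7 kcal/mol from B3LYP-D3(BJ)/def2-SVP to B3LYP-D3(BJ)/def2-TZVP, the cyclobutyl member's by +5.3 kcal/mol; with its sign, as the cyclobutyl member's barrier less the phenyl member's, the gap reads 0.0 kcal/mol and then +1.6 kcal/mol: a move of 1.6 kcal/mol.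

For the 397 pairs counted in this class, which 293 reactions make up, a single barrier moves by a median of 5.1 kcal/mol, the gap of a pair by a median of 0.5 kcal/mol, signs left aside; eight of ten gaps keep within 1.2 kcal/mol; where the gap is called at B3LYP-D3(BJ)/def2-SVP, in 225 pairs, the order holds at B3LYP-D3(BJ)/def2-TZVP in 183, turns in none and is too close to call in 42; this pair is among those counted.

If a further pair of this class is in question, carry the gap over from B3LYP-D3(BJ)/def2-SVP to B3LYP-D3(BJ)/def2-TZVP unchanged and allow 1.2 kcal/mol, which covers eight cases of ten; the barriers themselves move at least twice as far: 5.1 kcal/mol in the median against 0.5 kcal/mol; these numbers are on the change of level alone, not on how true either level is.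

For this pair the gap's move is 1.6 kcal/mol: beyond the 1.2 kcal/mol of eight in ten; and an order that cannot be called at B3LYP-D3(BJ)/def2-SVP is called at B3LYP-D3(BJ)/def2-TZVP: the lower barrier is the phenyl member's.

How often such an estimate holds was counted on some computed cases of the class; for further cases it may hold less often.

On the same geometries the more reliable ωB97M-V/def2-TZVP gives barriers of 32.5 kcal/mol for the phenyl member and 34.5 kcal/mol for the cyclobutyl member.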